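We begin with the bonds, and we put the labelled step on the board: `COc1ccc(CN(C(=O)[C:1](C)=[CH2:4])c2cc(OC)c(OC)c(OC)c2)cc1O.C1CC[CH:2]CC1>>COc1ccc(CN(C(=O)[C:1](C)[CH2:4][CH:2]2CCCCC2)c2cc(OC)c(OC)c(OC)c2)cc1O`. One bond forms, C4-C2, and no bond breaks outright, while C4-C1 falls to a single bond. In kind, the step is an attack of a carbon radical on the methylene end of an alkene that bears a carbonyl group.

Now the neighbours of the reacting atoms. C4 carries two hydrogens. C1 carries a methyl group and the carbonyl carbon, and that carbonyl carbon is bonded to nitrogen. The nitrogen bears a trimethoxyphenyl ring and a benzyl group whose ring has a hydroxy and a methoxy group. The cyclohexyl radical is a six-membered ring. C2 is its radical carbon, with one hydrogen on it. In the drawn product, the radical centre sits on C1.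

How close do C4 and C2 stand at the saddle point, and how long is C4-C1 there? The optimised structure has C4-C2 measuring 2.36 Å at the saddle point, next to a C4-C1 distance of 1.35 Å at the saddle point. For comparison, the alkene bond shows C4-C1 measuring 1.33 Å at the path's start, and in the other direction we find C4-C1 of length 1.49 Å at the path's product end. The new bond comes out with a C4-C2 length of 1.57 Å in the path's last minimum.

How high is the barrier, and where does the step finish? For what comes now, gas-phase free energy (low modes treated after Grimme, 1 atm and 298 K) is meant, measured from the complex of both partners. The structures and energies are those of OrbMol v2, which is a neural network potential. The calculation puts the addition at a 6.9 kcal/mol barrier. The step closes with a reaction energy that comes to -21.0 kcal/mol between the two end minima. The start is one located arrangement of the partners, in one conformer, which need not be the lowest. The potential imitates ωB97M-V with def2-TZVPD.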